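`COC(OC)[C:9]#[N+:3][N-:6][CH:8]=[C:1](C)[CH3:5]`

Trust the drawing first, and nothing else. A carbon bearing two methoxy groups is attached to C9, and C9 is triple-bonded to N3, which carries the formal positive charge. N6 stands next to N3 and carries the formal negative charge. N6 is joined to C8, C8 is double-bonded to C1, and C1 carries two methyl groups; one of these is C5, which holds H5.

Here is the step: `COC(OC)[C:9]#[N+:3][N-:6][CH:8]=[C:1](C)[CH3:5]>>COC(OC)/[CH:9]=[N:3]/[N:6]=[CH:8]\[C:1](C)=[CH2:5]`.

Read the two sides against each other. C9 has no hydrogen on the left and holds the former H5 on the right. H5-C9 forms and H5-C5 breaks. C5-C1 rises to a double bond, and C1-C8 drops to a single bond. C8-N6 rises to a double bond. N3-C9 is drawn triple on the left and double on the right.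

The step drawn here, read from left to right, is a [1,6] shift of hydrogen from a methyl group, cis to the dipole on the far carbon of the vinyl group, to the nitrile carbon of an N-vinyl nitrile imine, giving an azine. This shift is one of two rival steps of this nitrile imine, and this calculation does not show it to beat the other, ring closure to a 4H-pyrazole.

The drawing offers no energies and no distances, so the terms for those come from the calculation. Throughout, energies are given in electronic energy at B3LYP-D3(BJ)/def2-SVP in the gas phase and a barrier is counted from the minimum at the reactant end of the path, unless something else is named. Likewise, bond orders are Wiberg bond orders in the IAO basis.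

Start with the hydrogen, the atom that travels. What do H5-C9 and H5-C5 measure at the opening of the stretch? Once 2% of the stretch of the path in which the bonds change lies behind, the electronic energy at B3LYP-D3(BJ)/def2-SVP in the gas phase has come to 7.7 kcal/mol above the minimum at the reactant end of the path; H5-C9 measures 2.00 Å (bond order 0.05), H5-C5 measures 1.11 Å (0.89).

Where does the transition state lie? The transition state comes at 53% of the stretch of the path in which the bonds change.

How high is it? The calculation gives a barrier that comes to 19.4 kcal/mol above the minimum at the reactant end of the path, in electronic energy at B3LYP-D3(BJ)/def2-SVP in the gas phase. Beside it stands a barrier that comes to 21.9 kcal/mol above the minimum at the reactant end of the path, in electronic energy at ωB97M-V/def2-TZVP//B3LYP-D3(BJ)/def2-SVP in the gas phase.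

A position in per cent of the stretch is one measure, and a sceptic asks for another. How far have the bonds to H5 changed at the transition state? The two forming and breaking bonds have made 48% of their change in bond order at the transition state, on average: by that measure (under 40% early, over 60% late) it is central; where it lies on the way, in per cent of the stretch, is another measure.

Is there an intermediate to look for between the two ends? Along the path the bonds change in one stage.

Back to the atoms, then, with H5 between C5 and C9. What do H5-C9 and H5-C5 measure at the middle of the stretch? Once 50% of the stretch of the path in which the bonds change lies behind, the electronic energy at B3LYP-D3(BJ)/def2-SVP in the gas phase has come to 19.3 kcal/mol above the minimum at the reactant end of the path; H5-C9 measures 1.40 Å (bond order 0.38), H5-C5 measures 1.31 Å (0.54).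

The point at 50% of that stretch is not the path's end: its energy stands 40.7 kcal/mol above the minimum at the product end of the path. The step has a reaction energy of -21.4 kcal/mol between the minima at the two ends of the path, in electronic energy at B3LYP-D3(BJ)/def2-SVP in the gas phase.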